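`CC(C)(C)[C:4]#[N+:5][CH2-:2].Br[C:7]#[CH:6]>>CC(C)(C)[C:4]1=[N:5][CH2:2][CH:6]=[C:7]1Br`

`CC(C)(C)[C:4]#[N+:5][CH2-:2].Cl[C:7]#[CH:6]>>CC(C)(C)[C:4]1=[N:5][CH2:2][CH:6]=[C:7]1Cl`

One class holds both reactions shown: taken from left to right as drawn, either one is a 1,3-dipolar cycloaddition of a nitrile ylide to an alkyne.

The one change between the two structures is the halogen on C7: bromine in the bromo member, chlorine in the chloro member. The left-hand side of each member holds two separate molecules. One is the same nitrile ylide in both, with a tert-butyl group on C4, a triple bond from C4 to N5, and the methylene carbon C2 attached to N5; N5 carries a formal positive charge and C2 a formal negative charge. The other is a terminal alkyne, with the halogen on C7 and one hydrogen on C6. The right-hand side holds one molecule, a five-membered ring of C4, N5, C2, C6 and C7, with no formal charges. Two bonds form: C4-C7 and C2-C6. No bond between two atoms is gone. C7-C6, a triple bond on the left-hand side, drops to a double bond on the right-hand side, and the triple bond from C4 to N5 appears as a double bond in the ring. The halogen stands directly on an atom whose bonds change, on both sides: C7 is one end of the new bond C4-C7 and of C7-C6. C6, the carbon next to C7, is one end of the new bond C2-C6. In the ring, C7 lies between C4 and C6.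

A reaction energy is, for both members, the difference between the separate, relaxed molecules of the two sides, left-hand side subtracted from right-hand side; the level B3LYP-D3(BJ)/def2-SVP and electronic energy are common to the four reaction energies; the structures of reactants and products were optimised once, in the gas phase, and both media use them; lower means further towards the negative; at 1.0 kcal/mol or less apart, two reaction energies are too close to call.

In the gas phase the bromo member shows a reaction energy of -99.2 kcal/mol, the chloro member one of -100.4 kcal/mol, so that the chloro member lies 1.2 kcal/mol lower.

For the reaction energy in a conductor-like polarizable continuum model of toluene the calculation returns -98.5 kcal/mol for the bromo member and -99.9 kcal/mol for the chloro member: the chloro member is lower in reaction energy by 1.4 kcal/mol.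

The difference, the chloro member's reaction energy less the bromo member's, is itself a reaction energy: that of a formal exchange, the chloro member's reaction run forwards and the bromo member's run backwards.

The shifts from the gas phase to the conductor-like model of toluene are +0.7 kcal/mol (the bromo member) and +0.5 kcal/mol (the chloro member); the difference between the two changes by 0.2 kcal/mol, from -1.2 kcal/mol to -1.4 kcal/mol.

From 305 reactions of this class 330 pairs were formed and counted: one reaction energy shifts by 0.6 kcal/mol and a pair's difference by 0.2 kcal/mol (median sizes); in eight pairs out of ten the difference changes by 0.3 kcal/mol at most; a lower member can be named in the gas phase in 193 pairs: in the conductor-like model of toluene the same member is lower in 183, the other in none, and the call is too close in 10; the pairs counted for the class include this pair.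

For a pair of the class that was not counted, carry the difference in the gas phase over unchanged; eight times out of ten the difference in the conductor-like model of toluene lies within 0.3 kcal/mol of that; the ranking is kept in 183 of 193 ranked pairs; single reaction energies are shifted at least twice as much, 0.6 kcal/mol against 0.2 kcal/mol in the median; the 0.3 kcal/mol reflects how the differences scatter, not how accurate the continuum model is.

In this pair the difference changes by 0.2 kcal/mol, within the rule's 0.3 kcal/mol; the chloro member stays the lower member, in the gas phase and in the conductor-like model of toluene.

How often such an estimate holds was counted on some computed cases of the class; for further cases it may hold less often.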